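In `C[C:1]#[C:3][CH2:2][C:8](N)=O>>C[C:1](=[C:3]=[CH2:2])[C:8](N)=O`, C8-C1 has to be made and C2-C8 has to be broken. The steps of its class are taken from two public data sets and computed anew: those in which the same pattern of bonds between the same elements forms, breaks and changes in order. The reactant is an open chain with an internal alkyne in it. C1 and C3 are the two alkyne carbons, joined by the triple bond. C1 carries a methyl group, and C3 carries the methylene carbon C2. C2 has two hydrogens and is bonded on its other side to C8, the carbonyl carbon of a primary amide, which holds a doubly bonded oxygen and an amino group. All four reacting atoms are carbon. In the reactant C8 is bonded to C2 and C1 lies beyond C3, so the amide group has to pass across to an atom it is not yet bonded to. The chain between the two ends changes as well: C3-C1, a triple bond in the reactant, drops to a double bond, and C2-C3, a single bond in the reactant, rises to a double bond. At the saddle point the reacting atoms C8, C1, C3 and C2 form a ring of four atoms. No hydrogen changes its atom: the methyl group stays on C1, the two hydrogens stay on C2, and the amide group comes across whole, with its oxygen and nitrogen where they were on C8. The product is an open-chain allene: C3 now bears two double bonds, one to C1 and one to C2, C2 is a methylene end, and C1 bears the methyl group and, through the new bond C8-C1, the amide group. The geometries come from B3LYP-D3(BJ)/def2-SVP; the barriers, electronic energies in the gas phase, count from the minimum at the reactant end of the path. The barrier of this step: 81.0 kcal/mol at M06-2X/def2-TZVP; 82.7 kcal/mol at ωB97M-V/def2-TZVP; the move, +1.7 kcal/mol. Eight of ten of the 32 steps of its class computed alike show a move between -1.4 kcal/mol and +1.7 kcal/mol, with a median of +1.2 kcal/mol: this step lies at the upper edge of that span. A next step of this class computed alike: its barrier at M06-2X/def2-TZVP plus the class's median, give or take 2.6 kcal/mol, is what to expect at ωB97M-V/def2-TZVP: it held in eight of ten or more of these steps. For this step the sum is 82.2 kcal/mol and the barrier at ωB97M-V/def2-TZVP 82.7 kcal/mol: 0.5 kcal/mol apart, within the allowance; taken as it is, the barrier at M06-2X/def2-TZVP misses that at ωB97M-V/def2-TZVP by 1.7 kcal/mol; this step is one of the 32 steps counted.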